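Let us read the drawing before we reason about anything. The tert-butyl member runs like this: `O=c1o[cH:6][cH:9][cH:3][c:1]1C(F)(F)F.CC(C)(C)[C:2]#[CH:8]>>CC(C)(C)[C:2]1=[CH:8][C@H:6]2OC(=O)[C@:1]1(C(F)(F)F)[CH:3]=[CH:9]2`. The ring partner `O=c1o[cH:6][cH:9][cH:3][c:1]1C(F)(F)F` carries a trifluoromethyl group on C1, which stands next to the carbonyl carbon, and the ring oxygen sits next to C6. The alkyne `[CH:8]#[C:2]C(C)(C)C` has its tert-butyl group on C2 and a hydrogen on the terminal carbon C8. Two bonds form: C1-C2 and C6-C8.

Now the one change. In the second member the alkyne is `[CH:8]#[C:2]c1ccc([N+](=O)[O-])cc1`, with a 4-nitrophenyl group on C2. The changed group sits directly on an atom that gains a bond, and C2 meets C1, the carbon bearing the trifluoromethyl group.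

What would one expect from these structures alone? The forecaster reasoned that the tert-butyl group would meet the trifluoromethyl group head-on at the C1-C2 contact and cost energy there. It reasoned that a saturated group should give the alkyne no electronic help. The forecaster pictured the flat 4-nitrophenyl ring turning edge-on to the trifluoromethyl group. It argued that the conjugated ring and its nitro group would lower the accepting orbital of the alkyne and spread out any charge or unpaired character at C2. The forecaster expected a lower barrier for the 4-nitrophenyl member and guessed a size for the gap.

What follows is electronic energy at ωB97M-V/def2-TZVP on geometries from B3LYP-D3(BJ)/def2-SVP in the gas phase wherever nothing else is named, with each barrier counted from the separated molecules. On the direction of the effect, the blind forecast that the 4-nitrophenyl member would have the lower barrier holds: the barrier in electronic energy above the separated molecules at ωB97M-V/def2-TZVP//B3LYP-D3(BJ)/def2-SVP in the gas phase for the tert-butyl member, 26.0 kcal/mol, is higher than that for the 4-nitrophenyl member, 23.6 kcal/mol. The blind forecast of 3.0 kcal/mol for the gap by which the 4-nitrophenyl member would lie below the other, both barriers taken in electronic energy above the separated molecules at ωB97M-V/def2-TZVP//B3LYP-D3(BJ)/def2-SVP in the gas phase, came out 0.6 kcal/mol too large, which counts as a hit. We write the difference on the board: the barrier in electronic energy above the separated molecules at ωB97M-V/def2-TZVP//B3LYP-D3(BJ)/def2-SVP in the gas phase of the 4-nitrophenyl member lies 2.4 kcal/mol below that of the tert-butyl member.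

We turn to the two transition states and take the bonds one at a time. By bond order is meant the Wiberg bond order in the IAO basis, at B3LYP-D3(BJ)/def2-SVP. Our bond to ask about is C1-C2, the one at the changed group, and we hold it against C6-C8. At the transition state of the tert-butyl member, C1-C2 is less advanced than C6-C8. C6-C8 is further along than C1-C2 at the transition state of the 4-nitrophenyl member.

Where on the path do these structures sit? The transition state is early in both members. How do the two members compare in progress? The two members are about the same in the mean share of their change in bond order that the two forming bonds have made, the share of its change in bond order that C1-C2 has made and the share of its change in bond order that C6-C8 has made, all at the transition state. How evenly do the two forming bonds share that progress? The synchronicity at the transition state of the 4-nitrophenyl member, 0.45, is smaller than that at the transition state of the tert-butyl member, 0.56.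

Where does each step end? The tert-butyl member gives the bridged lactone `CC(C)(C)C1=C[C@@H]2C=C[C@@]1(C(F)(F)F)C(=O)O2`, and the 4-nitrophenyl member gives its counterpart `O=C1O[C@H]2C=C[C@]1(C(F)(F)F)C(c1ccc([N+](=O)[O-])cc1)=C2`. The reaction energy in electronic energy between the separate, relaxed molecules of the two sides at ωB97M-V/def2-TZVP//B3LYP-D3(BJ)/def2-SVP in the gas phase for the tert-butyl member, -32.1 kcal/mol, is higher than that for the 4-nitrophenyl member, -36.2 kcal/mol.

On the last line of our board, the barrier in electronic energy above the separated molecules at B3LYP-D3(BJ)/def2-SVP in the gas phase for the 4-nitrophenyl member, 15.3 kcal/mol, is lower than that for the tert-butyl member, 18.9 kcal/mol.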